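`CC[S-:7].C#CC[N+:2](C)(C)[CH3:3]`

You have two bonds to watch today: S7-C3 has to be made and C3-N2 has to be broken. Here is the reaction as drawn: `CC[S-:7].C#CC[N+:2](C)(C)[CH3:3]>>CC[S:7][CH3:3].C#CC[N:2](C)C`. Take the left side. In `CC[S-:7]` the sulfur S7 carries the negative charge and is joined to an ethyl group. In `C#CC[N+:2](C)(C)[CH3:3]` the nitrogen N2 carries the positive charge and holds four carbons: C3, two other methyl groups and a methylene that leads on to a carbon-carbon triple bond. What is C3 itself? It is a methyl carbon, bonded on the left to N2 and to three hydrogens. Now the right side. In `CC[S:7][CH3:3]` C3 is joined to S7, and S7 now holds two carbons. In `C#CC[N:2](C)C` N2 is neutral and holds three carbons. What about the charges? The left side has one minus and one plus, and the right side is neutral throughout. Does anything else change in the drawing? The ethyl group on S7, the two other methyl groups and the triple bond stand on both sides as drawn.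

As drawn, from left to right, this step is a bimolecular nucleophilic substitution at an onium salt by an anion.

To walk along the path you need two conventions. What follows is electronic energy at B3LYP-D3(BJ)/ma-def2-SVP (with p functions on hydrogen) in a conductor-like polarizable continuum model of acetonitrile, with each barrier counted from the complex of the two partners, wherever nothing else is named; the geometries were optimised in that medium too. Bond orders are Wiberg bond orders in the IAO basis and charges are IAO charges.

Now look at C3, the atom shared by both changing bonds. The point at 27% of the stretch of the path in which the bonds change has an electronic energy at B3LYP-D3(BJ)/ma-def2-SVP (with p functions on hydrogen) in a conductor-like polarizable continuum model of acetonitrile of 19.4 kcal/mol above the complex of the two partners, with 2.64 Å for S7-C3 (bond order 0.22), 1.79 Å for C3-N2 (0.68).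

Where does the transition state lie? The transition state comes at 46% of the stretch of the path in which the bonds change. How far have the bonds changed there? At the transition state the two forming and breaking bonds stand, on average, at 49% of their change in bond order; under 40% counts as early and over 60% as late, so it is central; the per cent of the stretch measures something else, the place on the way. How high is the barrier? In the calculation, the climb comes out as a 23.5 kcal/mol barrier at B3LYP-D3(BJ)/ma-def2-SVP (with p functions on hydrogen) in a conductor-like polarizable continuum model of acetonitrile, in electronic energy, above the complex of the two partners. Beside it stands a 27.0 kcal/mol barrier at ωB97M-V/def2-TZVP//B3LYP-D3(BJ)/ma-def2-SVP (with p functions on hydrogen) in a conductor-like polarizable continuum model of acetonitrile, in electronic energy, above the complex of the two partners. Along the path the bonds change in one stage.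

Now take S7-C3 and C3-N2 once more. The point at 95% of the stretch of the path in which the bonds change has an electronic energy at B3LYP-D3(BJ)/ma-def2-SVP (with p functions on hydrogen) in a conductor-like polarizable continuum model of acetonitrile of 3.1 kcal/mol above the complex of the two partners, with 1.99 Å for S7-C3 (bond order 0.94), 2.47 Å for C3-N2 (0.05). At 95% of that stretch the path is not yet at its end: the energy there lies 11.8 kcal/mol above the minimum at the product end of the path. For the step the calculation gives a reaction energy of -8.7 kcal/mol at B3LYP-D3(BJ)/ma-def2-SVP (with p functions on hydrogen) in a conductor-like polarizable continuum model of acetonitrile, in electronic energy, between the minima at the two ends of the path.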